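`n1c2n(c(c1C)C[N:5]1CCN(CC1)c1ccccc1)cnc(C)c2.[Br:6][CH2:1]C=C`

We have one bond to make, N5-C1, and one bond to break, C1-Br6, and we write both into the reaction on the board: `n1c2n(c(c1C)C[N:5]1CCN(CC1)c1ccccc1)cnc(C)c2.[Br:6][CH2:1]C=C>>n12c(c(nc1cc(nc2)C)C)C[N+:5]1([CH2:1]C=C)CCN(CC1)c1ccccc1.[Br-:6]`. In the substrate, N5 is a nitrogen of a six-membered ring and is bonded to three carbons. The other nitrogen of that ring carries the phenyl group. In the allyl bromide, C1 is the methylene carbon that holds Br6. In the product, N5 carries a formal positive charge and four carbons, C1 among them, and Br6 stands apart as bromide. In kind, the step is a displacement of halide from an alkyl halide by a tertiary amine.

Let us ask what stands between these two drawings. How high is the saddle point? And when we quote one number for it, which kind of energy do we mean, and what is our zero? We need a convention before we can answer. Here numbers mean gas-phase electronic energy, measured from the separated molecules, if nothing else is said. OrbMol v2 (a neural network potential) provided both geometries and energies. On that footing the step has a barrier of 22.6 kcal/mol in electronic energy above the separated molecules. The path started from a single starting conformer.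

Now we leave the bare electronic energy behind and turn to free energy. Treating the low modes after Grimme means placing each vibration's entropy between that of a harmonic oscillator and that of a free rotor, closer to the rotor the softer the vibration, while zero-point energy and enthalpy stay harmonic. The barrier counted from the isolated molecules rises by 15.5 kcal/mol when free energy (298 K, 1 atm, low modes after Grimme) takes the place of electronic energy. The saddle point now stands at a barrier of 38.1 kcal/mol in free energy above the separate molecules.

Next we ask about the zero itself. With two partners on the board, we have a choice of where to count from. Counting from the complex of the two partners instead of the isolated molecules adds 6.5 kcal/mol to the electronic barrier. Back in electronic energy, the saddle point shows a barrier of 29.1 kcal/mol in electronic energy above the partners' complex. In free energy, the same saddle point shows a barrier of 31.6 kcal/mol in free energy above the partners' complex. The potential imitates ωB97M-V/def2-TZVPD.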